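Both reactions start from the same diene, `[CH2:7]=[CH:3]/[CH:1]=[CH:9]\Cl`, whose terminus C9 carries chlorine while its other terminus C7 is a methylene end. The partner is a five-membered ring ketone in each case, `O=C1CC[CH:5]=[C:8]1Br` in the bromo member and `C[C:8]1=[CH:5]CCC1=O` in the methyl member. In both partners C5 and C8 share the ring double bond, and C8 stands next to the carbonyl carbon. C7-C5 and C9-C8 are the two bonds that form, and the reacting atoms make a ring of six atoms in an exo transition state. C3-C1 rises to a double bond. C7-C3, C1-C9 and C5-C8 each drop to a single bond. The one change, bromine or a methyl group, sits on C8, an atom that gains a bond.

The forecaster reasoned that the methyl group would push density into the conjugated system and raise the empty orbital that the diene must feed. It also expected a contact between that methyl group and the chlorine on C9 as the new bond formed. The forecaster reasoned that bromine would withdraw density through the sigma framework and lower the empty orbital. It thought that the contact of bromine with the chlorine would be softer than the methyl contact. The forecaster concluded that the bromo member would have the lower barrier, and it guessed the size of the gap.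

Energies are given in electronic energy at ωB97M-V/def2-TZVP//B3LYP-D3(BJ)/def2-SVP in the gas phase, unless something else is named, and a barrier is counted from the separated molecules. The blind forecast that the bromo member would have the lower barrier holds: the barrier in electronic energy above the separated molecules at ωB97M-V/def2-TZVP//B3LYP-D3(BJ)/def2-SVP in the gas phase for the methyl member, 29.4 kcal/mol, is higher than that for the bromo member, 28.0 kcal/mol. On the size of the gap, the blind forecast of 2.5 kcal/mol for the gap by which the bromo member would lie below the other, both barriers taken in electronic energy above the separated molecules at ωB97M-V/def2-TZVP//B3LYP-D3(BJ)/def2-SVP in the gas phase, came out 1.1 kcal/mol too large, which counts as a hit. With bromine in place of the methyl group on C8, the barrier in electronic energy above the separated molecules at ωB97M-V/def2-TZVP//B3LYP-D3(BJ)/def2-SVP in the gas phase of the bromo member lies 1.4 kcal/mol below that of the methyl member.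

The transition states come next, starting from the new bond at the atom that carries the group. Charges are IAO charges and bond orders are Wiberg bond orders in the IAO basis, at B3LYP-D3(BJ)/def2-SVP. C9-C8 at the transition state of the methyl member, 2.42 Å, is shorter than that bond at the transition state of the bromo member, 2.46 Å. The other new bond shows C7-C5 measuring 2.09 Å at the transition state of the bromo member, beside C7-C5 measuring 2.12 Å at the transition state of the methyl member. Within the bromo member, C7-C5 is further along than C9-C8 at the transition state of the bromo member. Within the methyl member, C9-C8 at the transition state of the methyl member, 2.42 Å, is longer than C7-C5, 2.12 Å. For the position along the path, the transition state is early in both members.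

On C8 itself, the atom bearing the group, the charge on C8 at the transition state of the methyl member, -0.03 e, is more positive than that at the transition state of the bromo member, -0.14 e. Elsewhere among the reacting carbons, the two members are about the same in the charge on C7, the charge on C9 and the charge on C5, all at the transition state.

Each step ends in its bicyclic product, `O=C1CC[C@@H]2CC=C[C@H](Cl)[C@]12Br` and `C[C@]12C(=O)CC[C@H]1CC=C[C@H]2Cl`, and the reaction energy in electronic energy between the separate, relaxed molecules of the two sides at ωB97M-V/def2-TZVP//B3LYP-D3(BJ)/def2-SVP in the gas phase for the bromo member, -40.7 kcal/mol, is lower than that for the methyl member, -38.2 kcal/mol. For the method of the geometries, the barrier in electronic energy above the separated molecules at B3LYP-D3(BJ)/def2-SVP in the gas phase for the methyl member, 21.5 kcal/mol, is higher than that for the bromo member, 19.8 kcal/mol.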